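`[Pd+:4](<-[OH:1][B-:2](O)([c:5]1ccc(cc1)F)O)(<-[P:6](c1ccccc1)(c1ccccc1)c1ccccc1)[c:3]1ncc(OC[C@@H]2CCN2)cc1-c1cnccc1`

The fluorophenyl ring sits on B2. The pyridine ring sits on Pd4 through C3. I write the step out.

`[Pd+:4](<-[OH:1][B-:2](O)([c:5]1ccc(cc1)F)O)(<-[P:6](c1ccccc1)(c1ccccc1)c1ccccc1)[c:3]1ncc(OC[C@@H]2CCN2)cc1-c1cnccc1>>[Pd:4](<-[P:6](c1ccccc1)(c1ccccc1)c1ccccc1)([c:3]1c(-c2cccnc2)cc(OC[C@H]2NCC2)cn1)(<-[OH:1][B:2](O)O)[c:5]1ccc(F)cc1`

The step is the transmetalation of an aryl boronate to palladium. I read the rest of the drawing now. O1 is a hydroxyl oxygen, and it links Pd4 to B2. Behind the energies and geometries stands OrbMol v2 (a neural network potential). At the start C5 is bound to B2 and already reaches the fourth site on Pd4. P6 belongs to triphenylphosphine. C5 leaves B2 for Pd4. I also see an azetidine ring on an ether side chain, and a pendant pyridine ring beside C3.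

The forecaster took palladium for a cationic square-planar centre, with the strong pyridyl donor C3 opposite O1 leaving the hydroxyl link to boron long and weak. It judged the bond from B2 to C5 electron-rich and polarised toward carbon, as boron was anionic, and it held that the para fluorine took little away from a good migrating aryl. The electrophilic metal and the nucleophilic ipso carbon seemed preorganised to it, and the ring through Pd4, O1, B2 and C5 seemed to need little reorganisation. The forecaster saw the internal ion pair as a further drive, as charge separation collapsed on the way to a neutral aryl palladium. It still charged some cost to ring strain and to C5 tilting toward the metal while opposite the phosphine, which led it to a modest barrier and an early to middling saddle point. It pictured a neutral diaryl palladium holding boric acid weakly through O1, with boron planar again and its oxygen donation restored, and it called the step clearly exothermic. The azetidine and the pendant pyridine it treated as spectators.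

Now I open the calculation. Gas-phase electronic energy is meant, counted from the starting form. The step crosses a barrier of 9.8 kcal/mol. The path was followed from one starting conformer. On the barrier the forecaster gave 11.0 kcal/mol, which is 1.2 kcal/mol too high. The end lies 7.8 kcal/mol below the start. That gives 17.6 kcal/mol for the reverse step. For end minus start the forecast came to -20.0 kcal/mol, 12.2 kcal/mol too low. The potential aims to copy ωB97M-V/def2-TZVPD.

I follow the bond to the metal first. Pd4-C5 is 2.30 Å in the first minimum, 2.13 Å at the saddle point and 2.04 Å in the second minimum. For the forming bond at the saddle point the guess stood at 2.24 Å, 0.11 Å too long. Then I take the bond that goes. C5-B2 is 1.65 Å in the first minimum and 2.01 Å at the transition state. On the breaking bond at the transition state the forecaster offered 1.85 Å, which is 0.16 Å too short.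

Next comes the frame round the metal. At the transition state C5 stands opposite P6, and O1 opposite C3. In the first minimum the angle C3-Pd4-O1 is 172°, at the saddle point 168°, in the second minimum 172°. Pd4-P6 passes from 2.26 Å through 2.31 Å in the transition state to 2.37 Å. Pd4-C3 passes from 1.98 Å in the first minimum to 1.97 Å in the transition state and to 1.97 Å in the second minimum. Last, I look at boron. In the first minimum the total of the angles between the oxygens at B2 is 329°, at the saddle point 343°, in the second minimum 360°. No further arrangement of the groups round palladium was computed.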